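The difluoromethyl member: `C[C@@:6]1(C(F)F)[CH2:1][O:4][C:9]1=O>>C[C:6](C(F)F)=[C:9]=O.[CH2:1]=[O:4]`. The 4-pyridyl member: `C[C@:6]1(c2ccncc2)[CH2:1][O:4][C:9]1=O>>C[C:6](c1ccncc1)=[C:9]=O.[CH2:1]=[O:4]`. The two reactions shown share their class: either one, taken from left to right as drawn, is a [2+2] cycloreversion of a beta-lactone to a ketene and a carbonyl compound.

One group is swapped between the two structures, and that's the whole difference: the difluoromethyl member has a difluoromethyl group on C6, and the 4-pyridyl member has a 4-pyridyl group there, a pyridine ring attached through the carbon opposite its nitrogen. Left-hand side of each reaction: one molecule, built around a four-membered ring of C6, C1, O4 and C9. C9 is the carbonyl carbon of the lactone, O4 the ring oxygen, C1 a methylene carbon, and C6 also bears a methyl group. Right-hand side: two molecules, a ketene holding C6 and C9, and formaldehyde made up of C1 and O4. Bonds to keep straight: C6-C1 breaks and O4-C9 breaks, which opens the ring. C6-C9 rises to a double bond, and C1-O4 rises to a double bond. Now the position of the swapped group, the same in both members: on the left-hand side it stands directly on C6, an atom whose bonds change, and a ring member. On the right-hand side it stands on C6 again, now the ketene carbon joined to C9, and formaldehyde carries neither group.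

A difference of 1.0 kcal/mol or less is too close to call; above that, the lower reaction energy is the more negative or less positive one; a reaction energy is, for both members, the difference between the separate, relaxed molecules of the two sides, left-hand side subtracted from right-hand side; what is compared throughout is the reaction energy at B3LYP-D3(BJ)/def2-SVP in the gas phase; the four numbers rest on the structures optimised at B3LYP-D3(BJ)/def2-SVP, on which the harmonic frequencies are computed at the same level; the conditions behind a free energy are an ideal gas at 1 atm for each molecule, and 298.15 K; both reactions split one molecule into two; the entropy gained with the new free motion enters only the free energy, with a minus sign. In electronic energy the difluoromethyl member shows a reaction energy of 38.6 kcal/mol, the 4-pyridyl member one of 33.9 kcal/mol; the difference comes to 4.7 kcal/mol, and the lower value belongs to the 4-pyridyl member. The difluoromethyl member's reaction energy in free energy amounts to 20.7 kcal/mol, the 4-pyridyl member's to 16.9 kcal/mol; the 4-pyridyl member's reaction energy is the lower of the two, by 3.8 kcal/mol. Run the 4-pyridyl member's reaction forwards and the difluoromethyl member's backwards, on paper: the energy of that exchange is the 4-pyridyl member's reaction energy less the difluoromethyl member's. The step from electronic energy to free energy changes the reaction energy of the difluoromethyl member by -17.9 kcal/mol and that of the 4-pyridyl member by -17.0 kcal/mol; the difference between the two changes by 0.9 kcal/mol, from -4.7 kcal/mol to -3.8 kcal/mol. For this class the count runs over 170 pairs, which draw on 138 reactions: a pair's difference changes by a median of 0.6 kcal/mol, against 17.6 kcal/mol for a reaction energy alone, both as sizes; in eight pairs out of ten the change is 1.1 kcal/mol or less; for the 136 pairs that can be ranked in electronic energy, the ranking in free energy is the same in 124, reversed in none and too close to call in 12; this pair was itself counted for the class. For one more pair from the class, no correction is applied: the difference in electronic energy is taken over in free energy, and eight times out of ten that misses by 1.1 kcal/mol or less; the lower member stays the lower in 124 of 136 pairs that can be ranked; for a single reaction energy the median shift is 17.6 kcal/mol: at least twice a difference's 0.6 kcal/mol; the counts compare one setting with the other and give no verdict on the harmonic treatment. Carried over unchanged, this pair's difference would be off by 0.9 kcal/mol, within the 1.1 kcal/mol allowed; and the 4-pyridyl member keeps the lower reaction energy from electronic energy to free energy.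

How often such an estimate holds was counted on some computed cases of the class; for further cases it may hold less often.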